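`[CoH:3]<-1(<-[C-]#[O+])(<-[CH2:2]=[CH:5]1CN1CC(C)([C@H](CNCc2ccc3ccccc3n2)CC1)C)(<-[C-]#[O+])<-[P:1](C)(c1ccccc1)C`

Both sides of the step carry the same tail: a dimethyl-substituted piperidine ring, its nitrogen joined through a methylene to C5, with a side chain at the far end that runs through a secondary amine to a quinoline. The quinoline nitrogen stays off the metal on both sides, and the ring and its stereocentre come through unchanged. The whole step reads: `[CoH:3]<-1(<-[C-]#[O+])(<-[CH2:2]=[CH:5]1CN1CC(C)([C@H](CNCc2ccc3ccccc3n2)CC1)C)(<-[C-]#[O+])<-[P:1](C)(c1ccccc1)C>>[Co:3](<-[C-]#[O+])(<-[P:1](C)(C)c1ccccc1)([CH2:2][CH2:5]CN1CC(C)([C@H](CNCc2nc3c(cc2)cccc3)CC1)C)<-[C-]#[O+]`

The step is a hydride shift from cobalt to the inner carbon of a bound alkene. In the starting complex Co3 holds dimethylphenylphosphine and two carbon monoxide ligands. The remaining sites on Co3 go to the hydride H3 and to the terminal alkene C2-C5, held side-on. The origin of both geometries and energies is a neural network potential, OrbMol v2; OrbMol v2 aims to copy ωB97M-V/def2-TZVPD, and a small network taught at this level on similar steps corrected energies and geometries alike. H3 is the atom that travels, and C5 receives it. C5-H3 forms, and Co3-H3 and Co3-C5 pass into an agostic contact. C2 stays on Co3 and becomes the alkyl carbon of the new chain.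

The drawing leaves several matters open. Does the alkene need to turn before the hydrogen can leave the metal? At the start the alkene is already lined up with the bond from Co3 to H3. Which neighbour does H3 keep on Co3? On Co3, P1 starts beside H3, and at the end it still stands beside H3. Does the product really carry the open site that its drawing suggests? At the end H3 and C5 are held by Co3 in an agostic contact, which the drawing omits. Which spin state applies? All three points were computed with paired spins, as a singlet. How many ligand arrangements enter? One arrangement of the ligands was computed. Does the account reach the other reactive groups of the molecule? No other reactive group of the molecule was tested.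

The geometry follows the hydrogen first. C5-H3 is 1.63 Å at the transition state and 1.17 Å in the product form. At the transition state Co3-H3 stands at 1.50 Å; it is 1.47 Å in the reactant form and 1.72 Å in the product form. Co3-C5 passes from 2.24 Å in the reactant form to 2.15 Å at the transition state and to 2.22 Å in the product form. The carbon frame moves with it. C5-C2 moves from 1.36 Å in the reactant form to 1.40 Å at the saddle and to 1.50 Å in the product form. Co3-C2 moves from 2.07 Å at the saddle point to 1.95 Å in the product form. The phosphine and the angles around the moving hydrogen complete the picture. Co3-P1 measures 2.20 Å at the transition state, against 2.18 Å in the reactant form and 2.23 Å in the product form. At the transition state the angle C2-Co3-H3 comes to 87°, and at the transition state the angle Co3-H3-C5 comes to 87°.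

The measure is gas-phase electronic energy, from the first minimum. The forward step climbs over a 2.9 kcal/mol barrier. One initial conformer stands behind the barrier. Counted from the start, the final form is 4.6 kcal/mol lower. The product form then faces a return barrier of 7.5 kcal/mol. A last remark concerns the scale of these energies. In one direction, forward or back, the barrier lies near the error of the method. The electronic energies hold no zero-point energy, while a hydrogen moves in this step.

Which carbon ends on cobalt was set by the drawing and not found by the calculation.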